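`C/[CH:8]=[CH:2]/[CH:7]=[CH:9]/Cl.C[C:6]#[C:3]C#N`

Six reacting atoms, C8, C2, C7, C9, C6 and C3, form the ring at the saddle point of the step `C/[CH:8]=[CH:2]/[CH:7]=[CH:9]/Cl.C[C:6]#[C:3]C#N>>C[C@H:8]1[CH:2]=[CH:7][C@@H:9](Cl)[C:6](C)=[C:3]1C#N`. The step drawn here, read from left to right, is a Diels-Alder reaction with an alkyne as the dienophile. In `C/[CH:8]=[CH:2]/[CH:7]=[CH:9]/Cl`, C8 bears a methyl group and C9 a chlorine atom; in `C[C:6]#[C:3]C#N`, C6 bears a methyl group and C3 a cyano group. C8-C3 and C9-C6 are the two new bonds, and they close a six-membered ring of carbon atoms in the product. Within the four-carbon chain, C2-C7 rises to a double bond, while C8-C2 and C7-C9 drop to single bonds. C3-C6, a triple bond in the alkyne, is drawn as a double bond in the product.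

The saddle point and the minima on both sides were optimised at B3LYP-D3(BJ)/def2-SVP in gas phase, and every other level below is a single point on those geometries. How high is the barrier, what is the reaction energy, and how far do the two numbers differ from level to level? Unless something else is named, an energy here is an electronic energy at B3LYP-D3(BJ)/def2-SVP in the gas phase and a barrier is counted from the separated molecules. For the level of the geometry itself, the calculation gives a barrier of 15.8 kcal/mol in electronic energy above the separated molecules at B3LYP-D3(BJ)/def2-SVP in the gas phase. The step comes with a -61.0 kcal/mol reaction energy in electronic energy between the separate, relaxed molecules of the two sides at B3LYP-D3(BJ)/def2-SVP in the gas phase.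

What happens when the basis set alone changes? On those geometries, the new basis set yields a barrier of 15.6 kcal/mol in electronic energy above the separated molecules at B3LYP-D3(BJ)/6-31G(d)//B3LYP-D3(BJ)/def2-SVP in the gas phase. The two sides of the step are then separated by a -61.6 kcal/mol reaction energy in electronic energy between the separate, relaxed molecules of the two sides at B3LYP-D3(BJ)/6-31G(d)//B3LYP-D3(BJ)/def2-SVP in the gas phase. From B3LYP-D3(BJ)/def2-SVP to B3LYP-D3(BJ)/6-31G(d)//B3LYP-D3(BJ)/def2-SVP the barrier, counted from the separated molecules, moves by 0.2 kcal/mol: the two values count as about the same; both barriers are in electronic energy in the gas phase.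

Two other functionals come next, each on the basis set of the geometry's own level. What do they give for the same structures? On those geometries, the first of them yields a barrier of 14.5 kcal/mol in electronic energy above the separated molecules at PBE0-D3(BJ)/def2-SVP//B3LYP-D3(BJ)/def2-SVP in the gas phase. For the step as a whole it returns a -69.6 kcal/mol reaction energy in electronic energy between the separate, relaxed molecules of the two sides at PBE0-D3(BJ)/def2-SVP//B3LYP-D3(BJ)/def2-SVP in the gas phase. From B3LYP-D3(BJ)/def2-SVP to PBE0-D3(BJ)/def2-SVP//B3LYP-D3(BJ)/def2-SVP the barrier, counted from the separated molecules, falls by 1.3 kcal/mol; both barriers are in electronic energy in the gas phase. On the same geometries, the second of them yields a barrier of 21.0 kcal/mol in electronic energy above the separated molecules at ωB97X-D/def2-SVP//B3LYP-D3(BJ)/def2-SVP in the gas phase. For the step as a whole, this calculation returns a -66.8 kcal/mol reaction energy in electronic energy between the separate, relaxed molecules of the two sides at ωB97X-D/def2-SVP//B3LYP-D3(BJ)/def2-SVP in the gas phase. From B3LYP-D3(BJ)/def2-SVP to ωB97X-D/def2-SVP//B3LYP-D3(BJ)/def2-SVP the barrier, counted from the separated molecules, rises by 5.2 kcal/mol; both barriers are in electronic energy in the gas phase. Outside that comparison, ωB97M-V/def2-TZVP, which benchmarks usually find more accurate, gives this step a barrier of 22.5 kcal/mol and a reaction energy of -62.1 kcal/mol on the same geometries.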